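Let us start where nothing has happened yet. You have two partners side by side: a fluoride ion, `[F-:2]`, and a secondary alkyl chloride, `C[CH:3](C)[Cl:8]`. Look at C3. It carries two methyl groups, one hydrogen and the chlorine Cl8. The fluoride F2 has a formal negative charge and is bonded to nothing at all.

Now look at the product side: `C[CH:3](C)[F:2]` and `[Cl-:8]`. What has to happen to get there? Only two things. F2-C3 forms. C3-Cl8 breaks. The methyl groups and the hydrogen stay on C3 throughout, and the negative charge ends up on the chlorine that leaves.

That gives you the questions to carry along the path. Do the two bonds change together, or one after the other? Where on the path does the transition state lie? How high is the barrier? I will give no answer in advance; you walk the path with me and read the answers as they come.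

Two conventions, so that you know what each quantity means. On the bonds: by bond order is meant the Wiberg bond order in the IAO basis. On the energies: unless something else is named, an energy here is an electronic energy at B3LYP-D3(BJ)/ma-def2-SVP (with p functions on hydrogen) in a conductor-like polarizable continuum model of acetonitrile, and a barrier is counted from the complex of the two partners; the geometries were optimised in that medium too.

Now step onto the path at its reactant end and watch the two distances around C3, the one to the incoming fluoride and the one to the chlorine. In the calculation, at 2% of the stretch of the path in which the bonds change the electronic energy at B3LYP-D3(BJ)/ma-def2-SVP (with p functions on hydrogen) in a conductor-like polarizable continuum model of acetonitrile is 6.8 kcal/mol above the complex of the two partners, with F2-C3 at 2.67 Å (bond order 0.03), C3-Cl8 at 2.03 Å (0.78). Keep those two lengths and those two bond orders in mind; you will want them again at the other end.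

What do you look at next? The sequence of the two events at C3. Here the computed path is clear: along the path C3-Cl8 changes before F2-C3. You can pin that down for each bond in turn. For the bond to chlorine, C3-Cl8 is half changed at 37% of the stretch of the path in which the bonds change. For the bond to fluorine, F2-C3 is half changed at 64% of that stretch.

And where is the top of the climb? Between those two marks or outside them? The answer is that the transition state comes at 42% of that stretch. Take a look at C3 right there, with a partner on either side: at 42% of the stretch of the path in which the bonds change the electronic energy at B3LYP-D3(BJ)/ma-def2-SVP (with p functions on hydrogen) in a conductor-like polarizable continuum model of acetonitrile is 14.4 kcal/mol above the complex of the two partners, with F2-C3 at 2.23 Å (bond order 0.20), C3-Cl8 at 2.45 Å (0.39).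

How high is that top, then? The path's own level gives a barrier in electronic energy above the complex of the two partners at B3LYP-D3(BJ)/ma-def2-SVP (with p functions on hydrogen) in a conductor-like polarizable continuum model of acetonitrile that comes to 14.4 kcal/mol. A second level, applied to the same geometries, yields a barrier in electronic energy above the complex of the two partners at ωB97M-V/def2-TZVP//B3LYP-D3(BJ)/ma-def2-SVP (with p functions on hydrogen) in a conductor-like polarizable continuum model of acetonitrile that comes to 16.4 kcal/mol.

One stop is left, the product end. Look again at the same two distances around C3, and set them yourself against what you noted at the start. Who holds C3 now, and where has the chlorine gone? The calculation finds that at 99% of the stretch of the path in which the bonds change the electronic energy at B3LYP-D3(BJ)/ma-def2-SVP (with p functions on hydrogen) in a conductor-like polarizable continuum model of acetonitrile is 8.9 kcal/mol below the complex of the two partners, with F2-C3 at 1.54 Å (bond order 0.74), C3-Cl8 at 2.95 Å (0.03).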